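Seeing the two structures, the forecaster thought that the trifluoroacetyl group should pull electron density out of the three-nitrogen chain. Let us put up the drawing it had in front of it, labels and all: `C/[N:1]=[N+:7](\C)[N-:2]C(=O)C(F)(F)F.CO/[CH:3]=[CH:8]/C>>CO[C@H:3]1[N:2](C(=O)C(F)(F)F)[N:7](C)[N:1](C)[C@@H:8]1C`. The step drawn here, read from left to right, is a 1,3-dipolar cycloaddition of an azimine to an alkene. Partner A is `C/[N:1]=[N+:7](\C)[N-:2]C(=O)C(F)(F)F`, which bears N1, N2 and N7, and partner B is `C/[CH:8]=[CH:3]/OC`, which bears C3 and C8.

Let us read the drawing atom by atom, unhurried. In partner A, N7 stands in the middle of the chain with a formal positive charge and a methyl group. N2 carries the formal negative charge and the trifluoroacetyl group. N1 carries a methyl group and is doubly bonded to N7. In partner B, C3 carries the methoxy group, C8 carries a methyl group, and a double bond joins the two carbons. Two new bonds form, N1-C8 and N2-C3. N1-N7 drops to a single bond, and C8-C3 drops to a single bond. The product is a ring of five atoms, three of them nitrogen.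

Now let us follow the forecaster's line of thought. The forecaster reasoned that partner A would be the electron-poor side and partner B the electron-rich one. It reasoned that C8 should be the nucleophilic end of partner B, being the carbon remote from the oxygen. It thought that N1 would be the matching electrophilic end of the chain, because N2 should be tied up delocalizing into the carbonyl. The forecaster expected N1-C8 to be well advanced at the transition state. It expected N2-C3 to stay the longer contact, because the amide-like N2 should be a weak nucleophile and the methoxy-stabilized C3 could wait. The forecaster reasoned that this pairing of partners should lower the barrier, and that counting from the complex should already remove part of the cost of approach. It guessed a figure for that barrier. The forecaster pictured a transition state early on the path, since one bond would be only partly formed and the other still long.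

Now we turn to the calculation. Energies are given in electronic energy at ωB97M-V/def2-TZVP//B3LYP-D3(BJ)/def2-SVP in the gas phase, unless something else is named, and a barrier is counted from the complex of the two partners. The height of the climb is our first question. The calculation gives a barrier of 13.4 kcal/mol in electronic energy above the complex of the two partners at ωB97M-V/def2-TZVP//B3LYP-D3(BJ)/def2-SVP in the gas phase. The blind forecast of 14.0 kcal/mol for the barrier in electronic energy above the complex of the two partners at ωB97M-V/def2-TZVP//B3LYP-D3(BJ)/def2-SVP in the gas phase came out 0.6 kcal/mol too high, which counts as a hit. For the step as a whole we can write down a reaction energy in electronic energy between the minima at the two ends of the path at ωB97M-V/def2-TZVP//B3LYP-D3(BJ)/def2-SVP in the gas phase that comes to -41.0 kcal/mol.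

Next we look at the saddle point itself. The transition state carries a single imaginary frequency of 330i cm-1. What does that mode do to the two new bonds? Of the stretching of the two forming bonds in the imaginary mode, N1-C8 makes up 55%. And what of the path as a whole? Along the path the bonds change in one stage.

Let us go through the geometry, one new bond at a time. The optimised structure has N1-C8 at 2.05 Å at the transition state. The forecast of 2.05 Å for N1-C8 came out exactly right, which counts as a hit. Across the forming ring we find N2-C3 at 2.22 Å. The forecast of 2.45 Å for N2-C3 came out 0.23 Å too long. For scale, the finished ring shows N1-C8 at 1.47 Å at the product end of the path and N2-C3 at 1.48 Å.

How far have the bonds come at the saddle point? Before we answer, a word on our measures: the charges are IAO charges and the bond orders are of Wiberg's kind, in the IAO basis, at B3LYP-D3(BJ)/def2-SVP. The computed structure has N1-C8 with a bond order of 0.43 at the transition state and N2-C3 with a bond order of 0.28. N1-C8 stands at 42% of its change in bond order, and N2-C3 stands at 29% of its change in bond order. And the charge between the two molecules? Partner A has taken up 0.20 e of charge at the transition state, and partner B has given up 0.20 e of charge at the transition state. Let us take the two new bonds as one pair. The two forming bonds have made 36% of their change in bond order on average at the transition state. On the look of the transition state, the blind forecast that the transition state would be early holds: the transition state is early.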